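How far does each new bond get on the way from these two molecules to the ring, and how high is the climb between them?

Good question, and the drawing is the place to begin. Numbers can wait a while. Here is the step as drawn: `C[C:2](C)=[C:5]=O.CC(C)[CH:9]=[C:6]=O>>CC(C)[C@@H:9]1[C:5](=O)[C:2](C)(C)[C:6]1=O`. Read the left-hand molecule to begin with. C2 carries two methyl groups and is doubly bonded to C5, and C5 is doubly bonded to an oxygen atom. In the right-hand molecule, C9 carries one isopropyl group and one hydrogen atom and is doubly bonded to C6, and C6 is doubly bonded to the other oxygen atom. The two methyl groups therefore stand one atom away from C5, and the isopropyl group stands one atom away from C6. These four carbon atoms are the ones to watch.

Now look at the right-hand side of the drawing. The product has a four-membered ring of carbon atoms, with two carbonyl groups across from each other. C2 keeps its two methyl groups, and C9 keeps its isopropyl group. C2-C6 forms and C5-C9 forms. C2-C5 drops to a single bond, and C9-C6 drops to a single bond.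

The step drawn here, read from left to right, is a [2+2] cycloaddition of two ketenes to a cyclobutane-1,3-dione.

What could be said from these structures alone? The forecaster reasoned that the outer carbon of one partner would attack the central carbon of the other. It reasoned that a second bond would then close the ring. Two methyl groups should make C2 the stronger nucleophile of the two outer carbons. C9 would be the weaker nucleophile with its single alkyl group. C6 was thought to be the less shielded of the two central carbons. The forecaster concluded that C2-C6 would form first and that C5-C9 would lag behind. The path should then run in two stages through a single saddle. The forecaster guessed that the transition state would sit at a central position along the path. The forecaster guessed a figure for the barrier as well.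

Now let us walk through the calculation, and two conventions are needed for that. Unless something else is named, an energy here is an electronic energy at B3LYP-D3(BJ)/def2-SVP in the gas phase, and a barrier is counted from the complex of the two partners. The bond orders are of Wiberg's kind, in the IAO basis.

A word on how to read the stops that come next. Each one gives a place in the stretch where the bonds change, an energy, and a distance and a bond order for C2-C6 and C5-C9. We take the stops in order and keep our eyes on those two gaps.

For the two gaps between the atoms that are to be joined, at 2% of the stretch of the path in which the bonds change the electronic energy at B3LYP-D3(BJ)/def2-SVP in the gas phase is 8.9 kcal/mol above the complex of the two partners, with C2-C6 at 2.44 Å (bond order 0.11), C5-C9 at 2.96 Å (0.01).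

Where is the top of the climb? The transition state lies at 33% of the stretch of the path in which the bonds change. And what do the two gaps look like up there? At 33% of the stretch of the path in which the bonds change the electronic energy at B3LYP-D3(BJ)/def2-SVP in the gas phase is 17.8 kcal/mol above the complex of the two partners, with C2-C6 at 1.75 Å (bond order 0.61), C5-C9 at 2.66 Å (0.12).

The climb to this saddle comes out as a barrier of 17.8 kcal/mol in electronic energy above the complex of the two partners at B3LYP-D3(BJ)/def2-SVP in the gas phase. Beside it stands a barrier of 19.4 kcal/mol in electronic energy above the complex of the two partners at ωB97M-V/def2-TZVP//B3LYP-D3(BJ)/def2-SVP in the gas phase.

Turning to the height, the blind forecast of 22.0 kcal/mol for the barrier in electronic energy above the complex of the two partners at B3LYP-D3(BJ)/def2-SVP in the gas phase was 4.2 kcal/mol too high. Concerning the place of the saddle on the path, the blind forecast that the transition state would be central does not hold: judged by how far the bond changes have come, the transition state is early.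

Do the two bonds change one after the other, or do they move as a pair? Take each bond in turn and ask where it reaches its midpoint. C2-C6 is half changed at 26% of the stretch of the path in which the bonds change, and C5-C9 is half changed at 57% of that stretch.

The blind forecast that C2-C6 would change before C5-C9 along the path holds: along the path C5-C9 lags behind C2-C6. For the shape of the path as a whole, the forecast that the path would run in two stages does not hold: along the path the bonds change in one stage.

One stop remains, and again the two gaps are what we read. What do they look like toward the close of the stretch? At 75% of the stretch of the path in which the bonds change the electronic energy at B3LYP-D3(BJ)/def2-SVP in the gas phase is 4.1 kcal/mol above the complex of the two partners, with C2-C6 at 1.55 Å (bond order 0.88), C5-C9 at 1.98 Å (0.64).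

The point at 75% of that stretch is not the path's end: its energy stands 31.0 kcal/mol above the minimum at the product end of the path. The calculation gives a -26.9 kcal/mol reaction energy in electronic energy between the minima at the two ends of the path at B3LYP-D3(BJ)/def2-SVP in the gas phase.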